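Which end of the alkyne does each end of the diazo compound bond to here, and what does the calculation say about the two routes?

Let us begin with the drawings and take our time. The diazo compound is `CC(=O)[CH:9]=[N+:8]=[N-:3]`. Its C9 carries one hydrogen and an acetyl group, and it is bonded to N8, which in turn is bonded to the terminal N3. The alkyne is `FC(F)[C:6]#[CH:7]`. Its C6 bears the difluoromethyl group, and its C7 bears a hydrogen, and these two carbons share the triple bond. The reacting ends of the diazo compound are C9 and N3, and each of them must find one alkyne carbon. A ring of five atoms closes in either case, with N8 between C9 and N3.

There are two ways to make the pairing. On the substituted carbon at carbon path, C9-C6 and N3-C7 form: `CC(=O)[CH:9]=[N+:8]=[N-:3].FC(F)[C:6]#[CH:7]>>CC(=O)[C@@H:9]1[N:8]=[N:3][CH:7]=[C:6]1C(F)F`. In that ring C9 and C6 are neighbours, and the acetyl and difluoromethyl groups stand on adjacent ring atoms. On the substituted carbon at nitrogen path, C9-C7 and N3-C6 form: `CC(=O)[CH:9]=[N+:8]=[N-:3].FC(F)[C:6]#[CH:7]>>CC(=O)[C@H:9]1[N:8]=[N:3][C:6](C(F)F)=[CH:7]1`. In that ring C6 is joined to N3, and C7 stands between the two carbons that bear the groups.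

Before any number comes in, hear out a forecaster who saw the drawings alone. The forecaster reasoned that C9 would be the nucleophilic end of the dipole. It reasoned that the difluoromethyl group would polarize the triple bond and leave C7 as the place where a nucleophilic carbon should attack. The forecaster thought that the orbitals of C9 and C7 would pair better than those of C9 and C6. The forecaster argued that pairing C9 with C6 would bring the two groups onto adjacent atoms and raise the energy. The forecaster expected that the substituted carbon at nitrogen path would have the lower barrier.

The level is ωB97M-V/def2-TZVP//B3LYP-D3(BJ)/def2-SVP in the gas phase, the energies are given in electronic energy and a barrier is counted from the separated molecules, unless something else is named. On the two barriers, the blind forecast that the substituted carbon at nitrogen path would have the lower barrier does not hold: the barrier in electronic energy above the separated molecules at ωB97M-V/def2-TZVP//B3LYP-D3(BJ)/def2-SVP in the gas phase on the substituted carbon at nitrogen path, 15.1 kcal/mol, and that on the substituted carbon at carbon path, 15.4 kcal/mol, are about the same.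

Now let us walk along each path to its saddle point. The bond orders are of Wiberg's kind, in the IAO basis, at B3LYP-D3(BJ)/def2-SVP.

Take the pairing of C9 with C6 and of N3 with C7. The optimised saddle point has C9-C6 at 2.22 Å and N3-C7 at 2.24 Å at the transition state of the substituted carbon at carbon path. On average the two forming bonds stand at 28% of their change in bond order.

Then turn to the pairing of C9 with C7 and of N3 with C6. This saddle point has C9-C7 at 2.18 Å and N3-C6 at 2.29 Å at the transition state of the substituted carbon at nitrogen path. On average the two forming bonds stand at 28% of their change in bond order.

The two saddle points share their shape. Each has a ring of five reacting atoms, and each is s-trans: the oxygen of the carbonyl group on C9 lies on the side of its bond to C9 away from the double bond C9-N8.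

With both saddle points in view, we can return to the two barriers. The barrier in electronic energy above the separated molecules at ωB97M-V/def2-TZVP//B3LYP-D3(BJ)/def2-SVP in the gas phase of the substituted carbon at carbon path and that of the substituted carbon at nitrogen path lie 0.3 kcal/mol apart, which counts as about the same. The substituted carbon at nitrogen path and the substituted carbon at carbon path lie too close to name a winner.

What, then, sets the two transition states apart? One quantity to look at is the synchronicity, and here the synchronicity at the transition state of the substituted carbon at nitrogen path, 0.85, is smaller than that at the transition state of the substituted carbon at carbon path, 0.95. For the position along the reaction coordinate, the transition state is early in both paths.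

At the end of the two paths stand the rings `CC(=O)[C@@H]1N=NC=C1C(F)F` and `CC(=O)[C@@H]1C=C(C(F)F)N=N1`. For these two products, the reaction energy in electronic energy between the separate, relaxed molecules of the two sides at ωB97M-V/def2-TZVP//B3LYP-D3(BJ)/def2-SVP in the gas phase on the substituted carbon at carbon path, -53.4 kcal/mol, is lower than that on the substituted carbon at nitrogen path, -52.1 kcal/mol.

One more look at the barriers remains, this time from the level of the geometries: the barrier in electronic energy above the separated molecules at B3LYP-D3(BJ)/def2-SVP in the gas phase on the substituted carbon at nitrogen path, 11.8 kcal/mol, and that on the substituted carbon at carbon path, 11.3 kcal/mol, are about the same.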